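Look at the two molecules before anything else. The ring compound `O=c1o[cH:6][cH:9][cH:4][c:8]1Cl` is a six-membered ring that holds one oxygen atom and a carbonyl group. C8 sits next to that carbonyl carbon and bears the chlorine atom. C6 sits next to the ring oxygen and bears a hydrogen atom. Between them run C4 and C9, each with a hydrogen atom. The partner `CC(C)(C)[C:7]#[CH:1]` is an alkyne. Which end carries what? C7 bears the tert-butyl group, and C1 bears only a hydrogen atom.

Now read the product, `CC(C)(C)[C:7]1=[CH:1][C@@:8]2(Cl)C(=O)O[C@@H:6]1[CH:9]=[CH:4]2`. C8-C1 forms and C6-C7 forms, so the chlorine-bearing carbon is joined to the hydrogen-bearing end of the alkyne, and the carbon next to the ring oxygen is joined to the end with the tert-butyl group. C8-C4 drops to a single bond, and C9-C6 drops to a single bond. C4-C9 rises to a double bond. The triple bond C1-C7 is drawn as a double bond in the product. The ester bridge stays in place across the new ring, so the product is bicyclic.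

Where do the geometries come from? The saddle point and the minima on both sides were optimised at B3LYP-D3(BJ)/def2-SVP, and each other level is a single point on those geometries.

What remains open? How high is the climb from the two separate molecules to the saddle point? What does each level say for it? What does the reaction energy come to?

You need a convention before any energy: unless something else is named, an energy here is an electronic energy at B3LYP-D3(BJ)/def2-SVP in the gas phase, and a barrier is counted from the separated molecules.

Start with the climb: on the geometries optimised at B3LYP-D3(BJ)/def2-SVP, the saddle point's and those of the minima on both sides, the barrier in electronic energy above the separated molecules in the gas phase comes to 18.2 kcal/mol at B3LYP-D3(BJ)/def2-SVP, 19.7 kcal/mol at M06-2X/6-31G(d) and 18.7 kcal/mol at PBE0-D3(BJ)/def2-TZVP.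

Next, the reaction energies. You find a -36.4 kcal/mol reaction energy in electronic energy between the separate, relaxed molecules of the two sides at B3LYP-D3(BJ)/def2-SVP in the gas phase. The second level yields a -40.5 kcal/mol reaction energy in electronic energy between the separate, relaxed molecules of the two sides at M06-2X/6-31G(d)//B3LYP-D3(BJ)/def2-SVP in the gas phase. The third yields a -40.5 kcal/mol reaction energy in electronic energy between the separate, relaxed molecules of the two sides at PBE0-D3(BJ)/def2-TZVP//B3LYP-D3(BJ)/def2-SVP in the gas phase.

Finally the shifts of the climb, in the same order of levels. Set against B3LYP-D3(BJ)/def2-SVP, M06-2X/6-31G(d)//B3LYP-D3(BJ)/def2-SVP raises the barrier, counted from the separated molecules, by 1.5 kcal/mol, both in electronic energy in the gas phase. Set against B3LYP-D3(BJ)/def2-SVP, PBE0-D3(BJ)/def2-TZVP//B3LYP-D3(BJ)/def2-SVP moves the barrier, counted from the separated molecules, by 0.5 kcal/mol, which counts as about the same, both in electronic energy in the gas phase.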